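The question: which bonds change in `N#C[C:9]([CH:2]=[CH2:6])=[CH2:4].C[C:5](C1CC1)=[S:1]>>C[C@@:5]1(C2CC2)[CH2:4][C:9](C#N)=[CH:2][CH2:6][S:1]1`, how far have they come at the transition state, and what does the step cost?

Six atoms make up the ring in which the bonds change: C4, C9, C2, C6, S1 and C5. As drawn, from left to right, this step is a hetero-Diels-Alder reaction of a diene with a thiocarbonyl compound. Partner A is `[CH2:6]=[CH:2][C:9](=[CH2:4])C#N`, which bears C2, C4, C6 and C9, and partner B is `C[C:5](=[S:1])C1CC1`, which bears S1 and C5. Two new bonds close the ring, C4-C5 and C6-S1. C5-S1, C4-C9 and C2-C6 each drop to a single bond, and C9-C2 rises to a double bond. The cyano group stands on C9, and C5 carries a methyl group and the cyclopropyl group. C4 and C6 are the two methylene ends of the diene. Three questions are open. How far has each new bond come at the saddle point? Which partner gives up electrons? What does it cost to bend each partner into shape?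

The transition state is exo, with the cyclopropyl group as the reference group. Its optimised structure has C4-C5 at 2.26 Å and C6-S1 at 2.53 Å at the transition state. The product end of the path has C4-C5 measuring 1.55 Å at the product end of the path and C6-S1 measuring 1.85 Å.

As for how far each bond has come, charges are IAO charges and bond orders are Wiberg bond orders in the IAO basis, at B3LYP-D3(BJ)/def2-SVP. The bond order of C4-C5 at the transition state, 0.34, and that of C6-S1, 0.33, are about the same, and at the transition state, C4-C5 and C6-S1 are about equally far along. The two forming bonds have made 34% of their change in bond order on average at the transition state, and the saddle point is early. The bonds drawn double in the reactants stand at C5-S1 with a bond order of 1.45 at the transition state, C4-C9 with a bond order of 1.47 and C2-C6 with a bond order of 1.57. The bond drawn single in partner A appears as C9-C2 with a bond order of 1.27. The path has a single stage.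

Now the electrons. The frontier orbitals come in two pairings, and the gap from the HOMO of partner B to the LUMO of partner A at B3LYP-D3(BJ)/def2-SVP, 3.7 eV, is smaller than the gap from the HOMO of partner A to the LUMO of partner B at B3LYP-D3(BJ)/def2-SVP, 5.5 eV. The charges at the saddle point answer the question directly: partner A has given up 0.06 e of charge at the transition state, and partner B has taken up 0.06 e of charge at the transition state.

The cost of bending comes next. Unless something else is named, an energy here is an electronic energy at ωB97M-V/def2-TZVP on geometries from B3LYP-D3(BJ)/def2-SVP in the gas phase and a barrier is counted from the separated molecules. The electronic distortion energy of partner B at B3LYP-D3(BJ)/def2-SVP in the gas phase, 8.6 kcal/mol, is smaller than that of partner A, 14.9 kcal/mol. Against this stands an electronic interaction energy of -15.5 kcal/mol between the two distorted partners at the transition state at B3LYP-D3(BJ)/def2-SVP in the gas phase. The 14.9 kcal/mol of electronic energy to distort partner A, the 8.6 kcal/mol of electronic energy to distort partner B and the electronic interaction energy of -15.5 kcal/mol between them add up to the barrier of 8.0 kcal/mol in electronic energy above the separated molecules at B3LYP-D3(BJ)/def2-SVP in the gas phase.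

How high is the climb with the energies of this text? The calculation gives a 14.8 kcal/mol barrier above the separated molecules, in electronic energy at ωB97M-V/def2-TZVP//B3LYP-D3(BJ)/def2-SVP in the gas phase. And where does the step end? The step closes with a -37.3 kcal/mol reaction energy between the separate, relaxed molecules of the two sides, in electronic energy at ωB97M-V/def2-TZVP//B3LYP-D3(BJ)/def2-SVP in the gas phase.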